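The forecaster's first thought on seeing the two structures was of a linear dipole with a carbon end and a sulfur end that would add across a carbon-carbon double bond. Partner A is `[CH:1]#[N+:5][S-:9]`, which bears C1, N5 and S9, and partner B is `[CH2:7]=[CH:6]OC`, which bears C6 and C7. The drawn product joins C1 to C7 and S9 to C6, so a five-membered ring closes, and the methoxy group stays on C6. C1-N5 is drawn as a triple bond and C7-C6 as a double bond in the reactants; the product has them drawn as a double and a single bond.

The forecaster reasoned that the methoxy group would push electron density onto the end carbon C7. It reasoned that C6 would carry partial positive character and that C1 would be the electrophilic end of partner A. The strongest orbital interaction should therefore lie between C1 and C7. The forecaster expected the sulfur to lag at the transition state, with C1-C7 the shorter of the two distances. Sulfur should also form longer bonds than carbon, and that would widen the gap further. It guessed a length for each of the two. The forecaster judged partner A to be a reactive, high-energy species and partner B a well-matched partner, and it guessed a figure for the barrier from that. Forming two new bonds and a stable ring should release a great deal of energy, and the forecaster concluded that the transition state would be early.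

Now the calculation, beginning with the geometry. It locates a saddle point with a single imaginary frequency of 302i cm-1, and the path has a single stage. The optimised structure has C1-C7 at 2.22 Å at the transition state. The forecast of 2.15 Å for C1-C7 is 0.07 Å shorter than the calculated value and counts as a hit. On the sulfur side comes S9-C6 at 3.16 Å. The forecast of 2.70 Å for S9-C6 is 0.46 Å shorter than the calculated value. For the finished ring, the path ends with C1-C7 at 1.51 Å at the product end of the path and S9-C6 at 1.88 Å. The motion across the saddle point can be split up as well: C1-C7 makes up 91% of the stretching of the two forming bonds in the imaginary mode, and S9-C6 makes up 9% of the stretching of the two forming bonds in the imaginary mode.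

Next comes the bonding itself. Charges are IAO charges and bond orders are Wiberg bond orders in the IAO basis, at B3LYP-D3(BJ)/def2-SVP. The two new contacts have reached a C1-C7 bond order of 0.28 at the transition state and an S9-C6 bond order of 0.15. The two old multiple bonds stand at a C1-N5 bond order of 2.26 and a C7-C6 bond order of 1.60. In terms of progress, C1-C7 stands at 28% of its change in bond order, and S9-C6 stands at 16% of its change in bond order. On average the two forming bonds stand at 22% of their change in bond order, and the structure carries a synchronicity of 0.72 at the transition state. Along the path C1-C7 changes before S9-C6. Charge moves across as well: partner B has given up 0.11 e of charge at the transition state, and partner A has taken up 0.11 e of charge at the transition state. That leaves the place of the saddle point on the path: the blind forecast that the transition state would be early holds: the saddle point is early.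

Now the energy. Barriers are counted from the complex of the two partners; unless something else is named they are given in electronic energy, in the gas phase, at ωB97M-V/def2-TZVP//B3LYP-D3(BJ)/def2-SVP. From one end of the path to the other, the calculation gives a reaction energy of -48.9 kcal/mol in electronic energy between the minima at the two ends of the path at ωB97M-V/def2-TZVP//B3LYP-D3(BJ)/def2-SVP in the gas phase. Pulling the two partners into their saddle-point shapes has its price, and the 10.1 kcal/mol of electronic energy to distort partner A, the 5.5 kcal/mol of electronic energy to distort partner B and the electronic interaction energy of -13.0 kcal/mol between them add up to the barrier of 2.6 kcal/mol in electronic energy above the separated molecules at B3LYP-D3(BJ)/def2-SVP in the gas phase. The climb to the saddle point comes out as an 11.1 kcal/mol barrier in electronic energy above the complex of the two partners at ωB97M-V/def2-TZVP//B3LYP-D3(BJ)/def2-SVP in the gas phase. The blind forecast of 11.0 kcal/mol for the barrier in electronic energy above the complex of the two partners at ωB97M-V/def2-TZVP//B3LYP-D3(BJ)/def2-SVP in the gas phase lies 0.1 kcal/mol under the calculated value and counts as a hit.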